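Which bonds have to be made and broken, and between which labelled atoms, in `C[C:7]#[N+:3][N-:4]c1ccccc1.CS[C:1]#[C:5]C>>CS[c:1]1[n:4](-c2ccccc2)[n:3][c:7](C)[c:5]1C`?

The step drawn here, read from left to right, is a 1,3-dipolar cycloaddition of a nitrile imine to an alkyne.

Two bonds form: C7-C5 and N4-C1. No bond breaks in the drawing, and every pair of atoms joined on the left is still joined on the right. C7-N3 and C5-C1 remain, each drawn as a triple bond in its reactant and as a ring bond in the product.

What does the nitrile imine carry at these atoms? In `C[C:7]#[N+:3][N-:4]c1ccccc1` the chain runs C7, N3, N4, with a triple bond between C7 and N3 and a single bond between N3 and N4. C7 bears a methyl group. N3 carries the formal positive charge and has no substituent. N4 carries the formal negative charge and bears a phenyl group. The two ends of this chain, C7 and N4, are the atoms that take the new bonds.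

What does the alkyne carry? In `C[C:5]#[C:1]SC` the triple bond joins C1 and C5, and the molecule has no formal charges. C1 bears a methylthio group, with the sulfur between C1 and its methyl group. C5 bears a methyl group.

Which end meets which? As drawn, the methyl-bearing carbon C7 joins the methyl-bearing carbon C5, and the phenyl-bearing nitrogen N4 joins the sulfur-bearing carbon C1.

What is new in the product? `CS[c:1]1[c:5](C)[c:7](C)[n:3][n:4]1-c1ccccc1` has a new five-membered ring of three carbons and two nitrogens, and the formal charges are gone. In this ring C1 bears the methylthio group, N4 bears the phenyl group, and C7 and C5 each bear a methyl group.

In this class two molecules meet at the saddle point; level, geometries and harmonic frequencies: B3LYP-D3(BJ)/def2-SVP; ideal gases, 298.15 K, 1 atm each; barriers count from the separated molecules. The Gibbs free energy of activation is the electronic barrier plus the changes in zero-point energy and thermal enthalpy, plus the entropy term, which is minus the temperature times the change in entropy. This reaction's barrier: 4.3 kcal/mol in electronic energy, 18.9 kcal/mol in free energy; the correction is +14.6 kcal/mol. Two molecules become one unit at the saddle point, so free motion turns into vibration: the entropy term alone comes to +14.3 kcal/mol. In the 108 reactions counted for this class the median correction is +12.3 kcal/mol, four in five from +11.3 kcal/mol to +13.9 kcal/mol; here it lies over that range. Among these reactions a correction of +12.3 kcal/mol brought the electronic barrier to the one in free energy, within a margin of 1.6 kcal/mol, in at least four cases in five. For this reaction the sum is 16.6 kcal/mol, the computed barrier 18.9 kcal/mol: a gap of 2.3 kcal/mol, outside the margin.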